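`O=[C:7]1[O:11][C@@H:8]2[CH:3]=[CH:4][C@@:9]1(Cl)[CH:2]=[C:5]2Br`

No bond has to be made, and two have to be broken, C9-C7 and C8-O11: `O=[C:7]1[O:11][C@@H:8]2[CH:3]=[CH:4][C@@:9]1(Cl)[CH:2]=[C:5]2Br>>O=[C:7]=[O:11].Cl[c:9]1[cH:4][cH:3][cH:8][c:5](Br)[cH:2]1`.

As drawn, from left to right, this step is a retro-Diels-Alder loss of carbon dioxide from the bicyclic adduct of a 2-pyrone and an alkyne.

What is the starting molecule? It is a bicycle with bridgeheads C8 and C9, joined by three bridges of two atoms each: the lactone bridge of C7 and O11, the alkene bridge of C3 and C4, and the alkene bridge of C2 and C5. Each ring of the drawing has six atoms.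

What sits at the reacting atoms? C9 bears chlorine and is bonded to the carbonyl carbon C7. C8 bears hydrogen and is bonded to the ring oxygen O11. C5, next to C8, bears bromine, and C2, between C5 and C9, bears hydrogen.

What is new in the products? C7 leaves with both its oxygens as carbon dioxide, in which O11-C7 rises to a double bond. The six carbons C9, C4, C3, C8, C5 and C2 now make up a benzene ring, with chlorine on C9, bromine on C5 and a new hydrogen-bearing ring position at C8.

Geometries from B3LYP-D3(BJ)/def2-SVP; on them electronic energies in the gas phase, barriers from the reactant at its lowest located minimum. At B3LYP-D3(BJ)/def2-SVP this step's barrier is 14.6 kcal/mol, at B3LYP-D3(BJ)/def2-TZVP 13.0 kcal/mol: a move by -1.6 kcal/mol. Of its class 357 steps are computed alike: for them that move has a median of -1.6 kcal/mol, and eight of ten lie between -2.0 kcal/mol and -1.3 kcal/mol: this step lies inside that span. For a next step of this class computed alike, add the class's median to its barrier at B3LYP-D3(BJ)/def2-SVP and allow 0.4 kcal/mol either way for the barrier at B3LYP-D3(BJ)/def2-TZVP: of the steps counted, eight of ten or more bear that out. Taken as it is, this step's barrier at B3LYP-D3(BJ)/def2-SVP misses the one at B3LYP-D3(BJ)/def2-TZVP by 1.6 kcal/mol; once the median is added the distance is 0.0 kcal/mol (the sum: 13.0 kcal/mol): within the allowance. This step is itself among the 357 steps counted.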